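We write `FC(F)(F)[C:1]1=[C:7](Cc2ccccc2)[C:10](=[O:4])[C:3](=[O:5])[O:6]1>>[O+:5]#[C-:3].FC(F)(F)[C:1](=[O:6])[C:7](Cc1ccccc1)=[C:10]=[O:4]` on the board and start with the bonds: O6-C3 and C3-C10 break, and no new link between two atoms forms. As drawn, from left to right, this step is a loss of carbon monoxide from a furan-2,3-dione to an alpha-oxoketene.

Let us walk round the ring on the left. It has five atoms: C1, C7, C10, C3 and O6. C1 carries the trifluoromethyl group and C7 carries the benzyl group, while C10 and C3 each carry an oxygen outside the ring, O4 and O5. C1 and C7 share the double bond of the ring, and O6 joins C1 to C3. Now we cut O6-C3 and C3-C10. The ring is open, and C3 leaves with O5 as carbon monoxide, with C3-O5 rising to a triple bond. Then we look at what stays behind. O6 is left on C1 alone, and O6-C1 rises to a double bond. C7-C1 drops to a single bond. C10-C7 rises to a double bond, and C10 keeps O4, which gives the ketene end of the product. The benzyl group stays on C7 throughout.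

So we have two questions for the board. How high is the saddle point between these two drawings, and how far does that number differ from one level to another? And how do the two sides of the drawing stand in energy once the molecules are apart?

We locate the saddle point and the minima on both sides at B3LYP-D3(BJ)/def2-SVP, and every other level here is a single point on those geometries. The level is B3LYP-D3(BJ)/def2-SVP in the gas phase and the energies are given in electronic energy, unless something else is named; a barrier is counted from the reactant at its lowest located minimum.

We take the shifts ahead of the barriers themselves, one functional after the other and one basis set after the other. First on the board, going from B3LYP-D3(BJ)/def2-SVP to B3LYP-D3(BJ)/def2-TZVP//B3LYP-D3(BJ)/def2-SVP, in electronic energy in the gas phase, lowers the barrier, counted from the reactant at its lowest located minimum, by 3.7 kcal/mol. Next in our row, going from B3LYP-D3(BJ)/def2-SVP to M06-2X/6-31G(d)//B3LYP-D3(BJ)/def2-SVP, in electronic energy in the gas phase, raises the barrier, counted from the reactant at its lowest located minimum, by 2.1 kcal/mol. And for the remaining level, going from B3LYP-D3(BJ)/def2-SVP to M06-2X/def2-TZVP//B3LYP-D3(BJ)/def2-SVP, in electronic energy in the gas phase, moves the barrier, counted from the reactant at its lowest located minimum, by 0.1 kcal/mol, which counts as about the same.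

Now the barriers themselves, in the same order. With the saddle point and the minima on both sides kept as optimised at B3LYP-D3(BJ)/def2-SVP, the barrier in electronic energy above the reactant at its lowest located minimum in the gas phase comes to 30.1 kcal/mol at B3LYP-D3(BJ)/def2-SVP, 26.4 kcal/mol at B3LYP-D3(BJ)/def2-TZVP, 32.2 kcal/mol at M06-2X/6-31G(d) and 30.2 kcal/mol at M06-2X/def2-TZVP.

That leaves the second question, with carbon monoxide and the alpha-oxoketene set against the ring. For these separated molecules the calculation reaches a reaction energy in electronic energy between the separate, relaxed molecules of the two sides at B3LYP-D3(BJ)/def2-SVP in the gas phase that comes to 18.8 kcal/mol. Next on the board stands a reaction energy in electronic energy between the separate, relaxed molecules of the two sides at B3LYP-D3(BJ)/def2-TZVP//B3LYP-D3(BJ)/def2-SVP in the gas phase that comes to 10.9 kcal/mol. Then comes a reaction energy in electronic energy between the separate, relaxed molecules of the two sides at M06-2X/6-31G(d)//B3LYP-D3(BJ)/def2-SVP in the gas phase that comes to 17.5 kcal/mol. The row closes with a reaction energy in electronic energy between the separate, relaxed molecules of the two sides at M06-2X/def2-TZVP//B3LYP-D3(BJ)/def2-SVP in the gas phase that comes to 11.4 kcal/mol.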